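The forecaster's first thought went to the sulfur in this drawing: `C1C=CC(=O)[C@@H]([C:9](=[O:1])/[CH:6]=[CH:3]/c2cc(OC)c(c(c2)OC)OC)C1.C[S-:5]>>c1(OC)c(cc([C@@H:3]([S:5]C)/[CH:6]=[C:9](/[C@@H]2C(=O)C=CCC2)[O-:1])cc1OC)OC`. The forecaster reasoned that this soft, negatively charged sulfur would attack C3 and push electron density through C6 and C9 onto O1. Read left to right, the step is a conjugate addition of a thiolate to an unsaturated carbonyl compound. As drawn, C3-S5 is the one bond that forms. The substrate holds a six-membered ring with a second carbonyl group.

What has to be known before anyone can estimate the height of this step? The forecaster weighed the two ends of the enone against each other. The forecaster reasoned that the para methoxy group would donate into the enone and lower the electrophilicity of C3. It thought that addition would sacrifice conjugation between the ring and the alkene and raise the barrier. It argued that the adjacent ring ketone could help stabilise the charge developing on O1. It judged the acceptor reasonably good on balance.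

What of the gas phase? The forecaster assumed that the thiolate would be fairly strongly bound to the substrate by ion-dipole attraction. It reasoned that part of this binding would be given up at the saddle point. It expected the gas phase to keep the barrier down, since the anion would have nothing to shed. The forecaster thought that the shift of charge from sulfur to the enolate would be close to balanced in energy, and it pictured a long forming bond, well stretched beyond a normal single bond.

What kind of number can test all this?

Both energies and geometries were computed with a neural network potential, OrbMol v2. The potential was fitted to ωB97M-V with def2-TZVPD. Energies and geometries both include a correction from a small network trained on related steps at the potential's target DFT level. The scale is gas-phase electronic energy, from the complex of the two partners.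

How high is the step, then? The climb comes out as a 4.5 kcal/mol barrier. The blind forecast of 7.0 kcal/mol for the barrier lay 2.5 kcal/mol too high. A single arrangement and conformer of the partners was followed, and a lower one may exist.

How do the two sides of the step compare? The computation finds a -5.2 kcal/mol reaction energy, between the minima at either end. At this level, and measured from the complex, the step runs further downhill than the near balance that the forecaster expected.

Which bonds have changed at the transition state, and by how much? GFN2-xTB yielded the Wiberg bond orders and the charges. The forming bond shows a C3-S5 bond order of 0.32 in the transition state. The chain of atoms joining C3 to O1 shows a C3-C6 bond order of 1.50, a C6-C9 bond order of 1.22 and a C9-O1 bond order of 1.66.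

Has charge moved between the partners? The methanethiolate has given up electron density at the saddle point, and the substrate has taken up electron density at the saddle point.

One question remains: how long is the forming bond? The optimised structures have a C3-S5 separation of 1.86 Å at the product end of the path, against a C3-S5 distance of 2.52 Å at the saddle point. The guess of 2.45 Å for C3-S5 proved 0.07 Å too short.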